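How high is the barrier of this step, and what exactly does that height count? The reaction is `O=c1o[cH:1][c:9](-c2ccccc2)[cH:6][cH:3]1.OC[C:5]#[CH:7]>>O=C1O[C@@H:1]2[C:9](c3ccccc3)=[CH:6][C@H:3]1[CH:7]=[C:5]2CO`. On the pyrone, C1 carries the ring oxygen and C3 stands next to the carbonyl carbon. C9, between C1 and C6, bears the phenyl group. On the alkyne, C5 carries the hydroxymethyl group and C7 is the terminal carbon with its one hydrogen. Two bonds form, C3-C7 and C1-C5. In the ring, C6-C9 rises to a double bond, while C3-C6 and C9-C1 each drop to a single bond. C7-C5 is drawn triple on the left and double on the right.

The step drawn here, read from left to right, is a Diels-Alder reaction of a 2-pyrone with an alkyne.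

The forecaster reasoned that the pyrone ring would have to pay a distortion cost to react as a diene. It expected a barrier above that of an open-chain diene for that reason. The forecaster assumed that the hydroxymethyl group would bring no polar acceleration. For the energy of the step, the forecaster thought that the new sigma bonds would release a great deal. It expected the lost ring conjugation and the bicyclic lactone bridge to offset part of that gain.

For the numbers, energies are given in electronic energy at ωB97M-V/def2-TZVP//B3LYP-D3(BJ)/def2-SVP in the gas phase, unless something else is named, and a barrier is counted from the separated molecules. The calculation gives a 19.9 kcal/mol barrier in electronic energy above the separated molecules at ωB97M-V/def2-TZVP//B3LYP-D3(BJ)/def2-SVP in the gas phase. The blind forecast of 27.0 kcal/mol for the barrier in electronic energy above the separated molecules at ωB97M-V/def2-TZVP//B3LYP-D3(BJ)/def2-SVP in the gas phase lies 7.1 kcal/mol over the calculated value.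

That figure is only the first rung. Adding the vibrational ground state gives a 20.8 kcal/mol barrier in electronic energy with zero-point energy above the separated molecules at ωB97M-V/def2-TZVP//B3LYP-D3(BJ)/def2-SVP in the gas phase. The next rung is a 20.3 kcal/mol barrier in enthalpy above the separated molecules at ωB97M-V/def2-TZVP//B3LYP-D3(BJ)/def2-SVP in the gas phase. The rung after that is the activation quantity that enters a rate constant, the height of the saddle point with heat and disorder both counted. The saddle point stands at a 33.5 kcal/mol barrier in free energy (harmonic, 1 atm) above the separated molecules at ωB97M-V/def2-TZVP//B3LYP-D3(BJ)/def2-SVP in the gas phase. Treating the soft vibrations differently gives a 34.1 kcal/mol barrier in free energy (low modes after Grimme, 1 atm) above the separated molecules at ωB97M-V/def2-TZVP//B3LYP-D3(BJ)/def2-SVP in the gas phase. A change of standard state then brings a 31.6 kcal/mol barrier in free energy (harmonic, 1 M) above the separated molecules at ωB97M-V/def2-TZVP//B3LYP-D3(BJ)/def2-SVP in the gas phase. With both changes the figure is a 32.2 kcal/mol barrier in free energy (low modes after Grimme, 1 M) above the separated molecules at ωB97M-V/def2-TZVP//B3LYP-D3(BJ)/def2-SVP in the gas phase.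

The zero can move as well, since the two partners form a complex on the way in. From that minimum the calculation has a 24.9 kcal/mol barrier in electronic energy above the complex of the two partners at ωB97M-V/def2-TZVP//B3LYP-D3(BJ)/def2-SVP in the gas phase. The same minimum carries a 28.9 kcal/mol barrier in free energy (harmonic, 1 M) above the complex of the two partners at ωB97M-V/def2-TZVP//B3LYP-D3(BJ)/def2-SVP in the gas phase.

Now to where the step leads. The path ends with a reaction energy of -37.6 kcal/mol in electronic energy between the minima at the two ends of the path at ωB97M-V/def2-TZVP//B3LYP-D3(BJ)/def2-SVP in the gas phase. The geometry method has a reaction energy of -34.9 kcal/mol in electronic energy between the minima at the two ends of the path at B3LYP-D3(BJ)/def2-SVP in the gas phase. The calculation also reports a reaction energy of -43.4 kcal/mol in electronic energy between the separate, relaxed molecules of the two sides at ωB97M-V/def2-TZVP//B3LYP-D3(BJ)/def2-SVP in the gas phase. The blind forecast of -17.0 kcal/mol for the reaction energy in electronic energy between the separate, relaxed molecules of the two sides at ωB97M-V/def2-TZVP//B3LYP-D3(BJ)/def2-SVP in the gas phase lies 26.4 kcal/mol over the calculated value.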